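`O=[C:3]1[CH2:4][CH:7]=[CH:5][C@H:9](C(F)(F)F)[O:2]1>>O=[C:3]=[O:2].FC(F)(F)/[CH:9]=[CH:5]/[CH:7]=[CH2:4]`

`O=[C:3]1[CH2:4][CH:7]=[CH:5][C@H:9](C2CCCC2)[O:2]1>>O=[C:3]=[O:2].C1CCC(/[CH:9]=[CH:5]/[CH:7]=[CH2:4])C1`

Read from left to right, both reactions drawn here are of one class: each is a retro-hetero-Diels-Alder loss of carbon dioxide from a 3,6-dihydro-2-pyranone to a diene.

The single change between the two structures is the group on C9: a trifluoromethyl group in the trifluoromethyl member, a cyclopentyl ring bound through one of its carbons in the cyclopentyl member. Each reactant is a six-membered cyclic ester whose ring runs from O2 through C3, C4, C7, C5 and C9 and back to O2. C3 is the carbonyl carbon and bears the exocyclic oxygen, C4 is a methylene carbon, C7 and C5 share the ring's carbon-carbon double bond, and C9 is a stereocentre bearing one hydrogen and the varied group. In both members, C4-C3 and C9-O2 break, and no bond forms between atoms that were unconnected. C4-C7 rises to a double bond, C5-C9 rises to a double bond, O2-C3 rises to a double bond, and C7-C5 drops to a single bond. The varied group sits on a reacting atom, C9, at one end of a bond that breaks. The ring opens into two products. One is carbon dioxide, made up of C3, O2 and the carbonyl oxygen. The other is a diene with the chain C4, C7, C5, C9, a methylene end at C4 and the varied group on C9.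

The zero of both barriers is the reactant at its lowest located minimum; electronic energy and the gas phase hold for every barrier here; one set of geometries, from B3LYP-D3(BJ)/def2-SVP, serves both levels; which barrier is the lower is said only for gaps over 1.0 kcal/mol. The trifluoromethyl member's barrier stands at 43.6 kcal/mol and the cyclopentyl member's at 35.7 kcal/mol at B3LYP/def2-SVP: the two lie 7.9 kcal/mol apart, and the cyclopentyl member has the lower barrier. At B3LYP-D3(BJ)/def2-SVP one finds a barrier of 43.6 kcal/mol for the trifluoromethyl member and of 36.9 kcal/mol for the cyclopentyl member; the gap is 6.7 kcal/mol, and the lower barrier is the cyclopentyl member's. With the change of level the trifluoromethyl member's barrier moves by 0.0 kcal/mol and the cyclopentyl member's by +1.2 kcal/mol; the cyclopentyl member's barrier less the trifluoromethyl member's makes a gap of -7.9 kcal/mol before the change and of -6.7 kcal/mol after, a move of 1.2 kcal/mol. Across 387 counted pairs of 306 reactions in this class, barriers move by 0.9 kcal/mol in the median, gaps by 0.4 kcal/mol, each taken without its sign; in eight of ten pairs the gap moves by 1.0 kcal/mol at most; where the gap is called at B3LYP/def2-SVP, in 253 pairs, the order holds at B3LYP-D3(BJ)/def2-SVP in 236, turns in none and is too close to call in 17; this pair is among those counted. When a further pair of the class is taken up, the gap at B3LYP-D3(BJ)/def2-SVP is usually found within 1.0 kcal/mol of the gap at B3LYP/def2-SVP; a barrier by itself moves by 0.9 kcal/mol in the median, at least twice as far as a gap (0.4 kcal/mol); what is counted is how the change of level carries through a pair, not the error of either level. Here the gap moves by 1.2 kcal/mol and so lies beyond the 1.0 kcal/mol that eight of ten keep; the pair's order holds: the cyclopentyl member has the lower barrier at B3LYP/def2-SVP and at B3LYP-D3(BJ)/def2-SVP.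

How often such an estimate holds was counted on some computed cases of the class; for further cases it may hold less often.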